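An ester group on one side and a chlorine atom on the other stand at the reacting atoms of this reaction: `CC(C)(C)OC(=O)[CH:4]=[N+:6]=[N-:2].Cl[C:7]#[CH:5]>>CC(C)(C)OC(=O)[C@H:4]1[N:6]=[N:2][C:7](Cl)=[CH:5]1`.

As drawn, from left to right, this step is a 1,3-dipolar cycloaddition of a diazo compound to an alkyne.

What does the diazo compound carry at its reacting end? In `CC(C)(C)OC(=O)[CH:4]=[N+:6]=[N-:2]`, C4 bears one hydrogen and the carbonyl carbon of the ester group, and it is double-bonded to N6. The singly bonded oxygen of that ester bears a tert-butyl group. N6 carries a formal positive charge, and the terminal atom N2 carries a formal negative charge. The three atoms C4, N6 and N2 form an open chain, and the chain ends at N2.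

What does the alkyne offer? The molecule `[CH:5]#[C:7]Cl` has just two carbon atoms, joined by a triple bond. Its two ends differ: C7 bears the chlorine atom and C5 bears a hydrogen.

Which new bonds join the two molecules? Two bonds form. The new bond C4-C5 links the carbon bearing the ester group to the hydrogen-bearing end of the alkyne. The new bond N2-C7 links the terminal nitrogen to the chlorine-bearing end.

What becomes of the bonds already present? C4-N6 drops to a single bond. C5-C7, a triple bond in the alkyne, is a double bond in the product.

What is new in the product? A ring of five atoms has closed, and N6 and N2 are neutral as drawn. C4 now bears four different groups: its hydrogen, the ester group, N6 and C5.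

B3LYP-D3(BJ)/def2-SVP, gas phase, for energies, geometries and harmonic frequencies alike; in this class two molecules meet at the saddle point, and both barriers count from the separated molecules.

Zero-point energy is what a molecule's vibrations keep at absolute zero; a barrier takes in its change from starting point to saddle point.

A correction of +0.7 kcal/mol leads from 15.3 kcal/mol in electronic energy to 16.0 kcal/mol with zero-point energy.

Over 227 counted reactions of the class: a median of +0.8 kcal/mol, +0.5 kcal/mol to +1.2 kcal/mol for four in five.

For a further reaction of the class: its electronic barrier plus 0.8 kcal/mol, margin 0.4 kcal/mol: enough in at least four of five counted reactions.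

This reaction's own sum, 16.1 kcal/mol, misses the computed 16.0 kcal/mol by 0.1 kcal/mol: inside the margin.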